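Notes to self on the hydrogen shift in `Nc1c[c:7]([NH2:5])[nH:8]c1`. Start with what sits where. C7 is a ring carbon of a five-membered ring and carries the exocyclic amino nitrogen N5; its ring neighbour on one side is N8, the ring nitrogen, which already bears one hydrogen. A second amino group sits on a ring carbon further round and takes no part in the bond changes. H5 is one of the hydrogens on N5. In the product `NC1=C[C:7](=[NH:5])[NH2+:8][CH-]1` H5 has moved across: N5-H5 breaks and N8-H5 forms. As drawn, N5-C7 rises to a double bond, N8 ends up with two hydrogens and a formal positive charge, and the ring carbon on the other side of N8 carries a formal negative charge. The reacting atoms N5, H5, N8 and C7 make a ring of four atoms at the transition state.

What would one guess from the structures alone? The forecaster reasoned that a hydrogen passing across a four-membered ring should be costly. It reasoned that the charge-separated product would lie high in energy, and that this would push the barrier up beyond that of an ordinary shift of this kind. The forecaster inferred from the costly product that the transition state would be late, with H5 expected close to N8. On the sequence, the forecaster expected the departure of H5 from N5 to come slightly before its arrival at N8, since it thought the hydrogen would have to leave the amine before N8 could accept it. The forecaster pictured the whole as a single motion, and it expected no intermediate.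

Conventions before any number: what follows is electronic energy at B3LYP-D3(BJ)/def2-SVP in the gas phase wherever nothing else is named, with each barrier counted from the minimum at the reactant end of the path. Also, bond orders are Wiberg bond orders in the IAO basis.

Now walk the path from the reactant end. The thing to watch is H5 between its two nitrogens. In the middle of the stretch, at 50% of the stretch of the path in which the bonds change the electronic energy at B3LYP-D3(BJ)/def2-SVP in the gas phase is 68.2 kcal/mol above the minimum at the reactant end of the path, with N8-H5 at 1.33 Å (bond order 0.42), N5-H5 at 1.36 Å (0.44). Where is the top? For the position, the transition state lies at 54% of the stretch of the path in which the bonds change. On the position: the blind forecast that the transition state would be late does not hold: judged by how far the bond changes have come, the transition state is central.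

How high is the top? The calculation gives a barrier of 68.6 kcal/mol in electronic energy above the minimum at the reactant end of the path at B3LYP-D3(BJ)/def2-SVP in the gas phase. A single-point check on the same geometry gives a barrier of 70.0 kcal/mol in electronic energy above the minimum at the reactant end of the path at ωB97M-V/def2-TZVP//B3LYP-D3(BJ)/def2-SVP in the gas phase. On the height: the blind forecast of 54.0 kcal/mol for the barrier in electronic energy above the minimum at the reactant end of the path at B3LYP-D3(BJ)/def2-SVP in the gas phase came out 14.6 kcal/mol too low.

Next, look past the top, at how H5 stands relative to N8 and N5 on the product side: at 73% of the stretch of the path in which the bonds change the electronic energy at B3LYP-D3(BJ)/def2-SVP in the gas phase is 61.6 kcal/mol above the minimum at the reactant end of the path, with N8-H5 at 1.11 Å (bond order 0.69), N5-H5 at 1.63 Å (0.16).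

Do the two bonds to H5 change one after the other? For the midpoints, N5-H5 is half changed at 48% of the stretch of the path in which the bonds change, and N8-H5 is half changed at 51% of that stretch. On the sequence: the blind forecast that N5-H5 would change before N8-H5 along the path stays open: the calculation does not settle it.

Last question, the shape of the path as a whole: the forecast that the path would run in one stage holds: the path has a single stage.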